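Which bonds have to be made and broken, named by their atom labels, in `CC(C)(C)[S@@:6](=[O:4])[S:5][CH2:9]c1ccc(F)cc1>>CC(C)(C)[S:6][OH:4].Fc1ccc([CH:9]=[S:5])cc1`?

As drawn, from left to right, this step is a syn elimination of a thiosulfinate over five centres, giving a thiocarbonyl compound and a sulfenic acid.

One bond forms, H9-O4, and two break, H9-C9 and S5-S6. H9 passes from C9 to O4. Between atoms that stay joined, C9-S5 rises to a double bond and S6-O4 drops to a single bond.

What is the molecule on the left? It is a single open chain with S6 and S5 between two carbon groups. S6 bears a tert-butyl group, the doubly bonded O4 and S5, and it is drawn as a stereocentre. S5 links S6 to C9. C9 is a methylene carbon: it carries H9, a second hydrogen and a benzene ring with fluorine para to C9.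

What stands on the right? There are two separate molecules. One is the sulfenic acid, in which S6 bears the tert-butyl group and O4, and O4 bears the former H9. S6 has two neighbours there and is drawn with no stereocentre. The other is the thiocarbonyl compound, in which C9 carries one hydrogen and the fluorinated ring and is doubly bonded to S5.

How do the reacting atoms connect at the transition state? They form a ring of five atoms: C9, S5, S6, O4 and H9, in that order.

All energies are electronic energies in the gas phase; each reaction energy is taken between the separate, relaxed molecules of the two sides; one set of geometries, optimised at B3LYP-D3(BJ)/def2-SVP, serves both levels.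

From B3LYP-D3(BJ)/def2-SVP to B3LYP-D3(BJ)/def2-TZVP this step's reaction energy goes from 13.4 kcal/mol to 19.2 kcal/mol; the shift is +5.8 kcal/mol.

Among the 96 steps counted for this class, the same change of level shifts the reaction energy by +7.0 kcal/mol in the median, by +5.5 kcal/mol to +8.2 kcal/mol in eight of ten; among those counted, this step lies inside that span.

On a further step of the class, the estimate of the reaction energy at B3LYP-D3(BJ)/def2-TZVP is the value at B3LYP-D3(BJ)/def2-SVP plus 7.0 kcal/mol; 1.5 kcal/mol is the margin, as far as that span reaches from the median; it is the shift's spread that the margin measures: how near either level comes to the true value is another matter.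

This step by the rule: 13.4 kcal/mol plus 7.0 kcal/mol comes to 20.4 kcal/mol, where B3LYP-D3(BJ)/def2-TZVP gives 19.2 kcal/mol; the two values lie 1.2 kcal/mol apart, inside the margin; taken over unchanged, the value at B3LYP-D3(BJ)/def2-SVP would lie 5.8 kcal/mol from the one at B3LYP-D3(BJ)/def2-TZVP.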